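Which bonds have to be made and broken in `CC/[N:9]=[C:6](\C)[CH-:7][N+:2]#[C:5]c1cccc(C#N)c1>>CC[n:9]1[c:6](C)[cH:7][n:2][c:5]1-c1cccc(C#N)c1`, how does the barrier of this step stand among the steps of its class, and what is to be allowed for on a next step of that class?

As drawn, from left to right, this step is a ring closure of a C-imidoyl nitrile ylide to an imidazole.

One bond has to be made, C5-N9, and no bond of the drawing has to be broken outright; the other changes are changes of bond order along the chain that links these two atoms. The reactant is an open chain of five atoms, linked in the sequence N9, C6, C7, N2, C5. N9 carries an ethyl group and is double-bonded to C6, and C6 carries a methyl group. C7 carries one hydrogen and a formal negative charge. N2 bears a formal positive charge and is triple-bonded to C5. C5 carries a phenyl ring, and that ring has a cyano group at its meta position. The new bond joins the two ends of this chain. C6-N9 drops to a single bond. C7-C6 rises to a double bond. C5-N2 is a triple bond in the reactant and a double bond in the Kekulé drawing of the product. The product has a new five-membered ring and no formal charges; N9 bears the ethyl group, and C5, now bonded to both nitrogens, bears the cyanophenyl ring.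

Counted from the reactant at its lowest located minimum: electronic energies, gas phase, geometries from B3LYP-D3(BJ)/def2-SVP throughout. The barrier of this step: 1.7 kcal/mol at M06-2X/def2-TZVP; 3.1 kcal/mol at ωB97M-V/def2-TZVP; the move, +1.4 kcal/mol. Computed alike, 77 steps of its class show a median move of -1.3 kcal/mol; eight of ten are found in the span from -1.8 kcal/mol to +0.8 kcal/mol: this step lies over the upper end of that span. The steps scatter around the class's median move, -1.3 kcal/mol, by more than its size, so mind the allowance first; the ωB97M-V/def2-TZVP barrier of a next step computed alike is estimated from its M06-2X/def2-TZVP barrier by adding the class's median, and 2.1 kcal/mol is the allowance: of the steps counted, eight of ten or more bear that out. With nothing added this step's barriers at M06-2X/def2-TZVP and at ωB97M-V/def2-TZVP lie 1.4 kcal/mol apart; once the median is added the distance is 2.7 kcal/mol (the sum: 0.4 kcal/mol): outside the allowance; here the barrier at M06-2X/def2-TZVP taken as it is lies nearer than the sum. This step does not belong to the 77 steps counted.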